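Student: When people quote "the barrier" for a step like this one, which number do they mean?

Tutor: Start with the structures and take the step as drawn: `Br[C:4]([CH:7]=[CH2:5])=[CH2:8].N#Cc1cccc([CH:2]=[O:3])c1>>N#Cc1cccc([C@@H:2]2[CH2:8][C:4](Br)=[CH:7][CH2:5][O:3]2)c1`. In the first partner, C4 carries the bromine and is double-bonded to the methylene end C8. Its other neighbour, C7, is double-bonded to the methylene end C5. In the second partner, C2 is the aldehyde carbon, double-bonded to O3 and attached to a benzene ring. That ring also bears a cyano group, with one ring carbon between the two substituents. The bromine therefore stands next to C8, and the benzene ring stands on C2, the atom that C8 bonds to.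

Now compare the two sides. C8-C2 forms and C5-O3 forms, and this closes a six-membered ring holding one oxygen. C4-C7 rises to a double bond. C8-C4, C7-C5 and C2-O3 each drop to a single bond. The step drawn here, read from left to right, is a hetero-Diels-Alder reaction of a diene with a heterodienophile. The transition state is exo, and its reacting atoms form a ring of six atoms.

What is open? How high does the saddle point stand, and counted from where? Does the figure stay put when the level changes on the same geometries? Where does the step lead?

Every quoted barrier rests on a convention. For us, what follows is electronic energy at ωB97M-V/def2-TZVP on geometries from B3LYP-D3(BJ)/def2-SVP in the gas phase, with each barrier counted from the separated molecules, wherever nothing else is named. On that footing, the saddle point stands at a 25.1 kcal/mol barrier in electronic energy above the separated molecules at ωB97M-V/def2-TZVP//B3LYP-D3(BJ)/def2-SVP in the gas phase.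

That is one answer to your question, and its companions belong to the same saddle point. Keep every geometry as it is and change only the way the energy is evaluated. Side by side, with the saddle point and the minima on both sides kept as optimised at B3LYP-D3(BJ)/def2-SVP, the barrier in electronic energy above the separated molecules in the gas phase comes to 19.7 kcal/mol at B3LYP-D3(BJ)/def2-SVP, 18.6 kcal/mol at B3LYP-D3(BJ)/6-31G(d), 22.9 kcal/mol at B3LYP-D3(BJ)/def2-TZVP and 25.1 kcal/mol at ωB97M-V/def2-TZVP. Now take the shifts one at a time, each against the level that produced the geometries. For the first comparison, in electronic energy in the gas phase, the change from B3LYP-D3(BJ)/def2-SVP to B3LYP-D3(BJ)/6-31G(d)//B3LYP-D3(BJ)/def2-SVP lowers the barrier, counted from the separated molecules, by 1.1 kcal/mol. For the second, in electronic energy in the gas phase, the change from B3LYP-D3(BJ)/def2-SVP to B3LYP-D3(BJ)/def2-TZVP//B3LYP-D3(BJ)/def2-SVP raises the barrier, counted from the separated molecules, by 3.2 kcal/mol.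

Last comes the medium, with three continuum models to try on this same saddle point. With the first, at B3LYP-D3(BJ)/def2-SVP, in electronic energy, the SMD (solvation model based on density) continuum model of acetonitrile in place of the gas phase moves the barrier, counted from the separated molecules, by 0.4 kcal/mol: the two values count as about the same. With the second, at B3LYP-D3(BJ)/def2-SVP, in electronic energy, a conductor-like polarizable continuum model of toluene in place of the gas phase moves the barrier, counted from the separated molecules, by 0.5 kcal/mol: the two values count as about the same. With the third, at B3LYP-D3(BJ)/def2-SVP, in electronic energy, the SMD (solvation model based on density) continuum model of toluene in place of the gas phase moves the barrier, counted from the separated molecules, by 0.4 kcal/mol: the two values count as about the same.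

That leaves the end of the path, the ring `N#Cc1cccc([C@@H]2CC(Br)=CCO2)c1`. The step has a reaction energy that comes to -20.0 kcal/mol in electronic energy between the minima at the two ends of the path at B3LYP-D3(BJ)/def2-SVP in the gas phase. It also has a reaction energy that comes to -23.1 kcal/mol in electronic energy between the minima at the two ends of the path at ωB97M-V/def2-TZVP//B3LYP-D3(BJ)/def2-SVP in the gas phase.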